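The forecaster could see the structures, the bonds that change, the level and the medium. It could see no number of the calculation.

What is on the page? The step as drawn is `C/[C:4]([CH3:7])=[CH:5]/[CH:8]=[N:2]/c1ccccc1Cl>>C[C:4](=[CH2:7])/[CH:5]=[CH:8]\[NH:2]c1ccccc1Cl`. H7 sits on the methyl carbon C7, and C7 is joined to C4. C4 is doubly bonded to C5, C5 is joined to C8, and C8 is doubly bonded to N2, which carries the chlorophenyl ring. H7-C7 breaks and H7-N2 forms. C7-C4 rises to a double bond, C4-C5 drops to a single bond, C5-C8 rises to a double bond and C8-N2 drops to a single bond. The step drawn here, read from left to right, is a [1,5] sigmatropic shift of hydrogen from a methyl group, cis to the imine carbon and facing the lone pair of nitrogen, to the nitrogen of a 1-azadiene, giving a dienamine.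

What barrier should a reader of the structures name? The forecaster reasoned from the all-carbon counterpart of this shift. It reasoned that nitrogen as the receiving atom should lower the barrier somewhat, because its lone pair and the polar imine bond would stabilize the partly protonated end. The forecaster judged that the methyl group should be a reasonable source of hydrogen. It concluded that the barrier would stand a little below the all-carbon case.

What should the saddle point look like? The forecaster judged the change from conjugated imine to conjugated enamine to be roughly thermoneutral to mildly uphill. It reasoned that the transition state should therefore stand near the middle of the path, with the hydrogen shared almost evenly between C7 and N2. It also reasoned that the breaking bond should be slightly longer than the forming one, because a carbon-hydrogen bond would be intrinsically longer than a nitrogen-hydrogen bond.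

How high is the barrier? The setting, unless another is named: enthalpy, ωB97M-V/def2-TZVP//B3LYP-D3(BJ)/def2-SVP, the gas phase, with a barrier measured from the reactant at its lowest located minimum. For this step, level after level on the same structures (the saddle point and the minima on both sides, from B3LYP-D3(BJ)/def2-SVP), the barrier in enthalpy above the reactant at its lowest located minimum in the gas phase reads 22.0 kcal/mol at B3LYP-D3(BJ)/def2-SVP, 26.2 kcal/mol at B3LYP-D3(BJ)/6-31G(d), 25.0 kcal/mol at M06-2X/def2-TZVP, 19.9 kcal/mol at PBE0-D3(BJ)/def2-SVP and 25.8 kcal/mol at ωB97M-V/def2-TZVP. The blind forecast of 32.0 kcal/mol for the barrier in enthalpy above the reactant at its lowest located minimum at ωB97M-V/def2-TZVP//B3LYP-D3(BJ)/def2-SVP in the gas phase was 6.2 kcal/mol too high.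

What separates the two ends of the path? The step carries a 2.8 kcal/mol reaction energy at ωB97M-V/def2-TZVP//B3LYP-D3(BJ)/def2-SVP in the gas phase, in enthalpy, between the reactant and the product, each at its lowest located minimum.

Does a continuum medium move the barrier? With the polar medium, the barrier, counted from the reactant at its lowest located minimum, moves by 0.5 kcal/mol on the way from the gas phase into the SMD (solvation model based on density) continuum model of acetonitrile, at B3LYP-D3(BJ)/def2-SVP, in electronic energy: the two values count as about the same. With the nonpolar one, the barrier, counted from the reactant at its lowest located minimum, moves by 0.2 kcal/mol on the way from the gas phase into the SMD (solvation model based on density) continuum model of toluene, at B3LYP-D3(BJ)/def2-SVP, in electronic energy: the two values count as about the same.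

Where does the hydrogen stand at the saddle point? The optimised structure has a single imaginary frequency of 1849i cm-1. The path has a single stage. H7-C7 makes up 48% of the stretching of the two forming and breaking bonds in the imaginary mode, and H7-N2 makes up 52% of the stretching of the two forming and breaking bonds in the imaginary mode.

On the carbon side, the calculation has H7-C7 measuring 1.10 Å at the reactant end of the path and H7-C7 measuring 1.40 Å at the transition state. The forecast of 1.40 Å for H7-C7 was exactly right, which counts as a hit.

On the nitrogen side, the optimised structures have H7-N2 measuring 1.02 Å at the product end of the path and H7-N2 measuring 1.33 Å at the transition state. The forecast of 1.33 Å for H7-N2 was exactly right, which counts as a hit.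

What remains is the electronic picture of the saddle point. Charges are IAO charges and bond orders are Wiberg bond orders in the IAO basis, at B3LYP-D3(BJ)/def2-SVP. The migrating hydrogen is held by a bond order of 0.44 for H7-C7 at the transition state and a bond order of 0.43 for H7-N2. The chain shows a bond order of 1.35 for C7-C4 and a bond order of 1.39 for C5-C8. Its other two bonds show a bond order of 1.40 for C4-C5 and a bond order of 1.45 for C8-N2. H7 itself carries 0.17 e on H7 at the reactant end of the path and 0.23 e on H7 at the transition state.

How far have the two bonds to hydrogen come? H7-C7 has made 54% of its change in bond order, and H7-N2 has made 50% of its change in bond order. On average the two forming and breaking bonds stand at 52% of their change in bond order. The blind forecast that the transition state would be central holds: the saddle point is central.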